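`COC[N+:6]([CH-:2][CH:4]=[CH2:3])=[CH2:9]`

Start at N6, the atom with the formal positive charge. It carries a methoxymethyl group, and a double bond joins it to C9, a methylene end. Its third neighbour is C2, the carbon with the formal negative charge. On C2 sits a vinyl group, made up of C4 and the methylene end C3. The chain that links the two methylene ends runs C9, N6, C2, C4, C3.

The step as drawn is `COC[N+:6]([CH-:2][CH:4]=[CH2:3])=[CH2:9]>>COC[N:6]1[CH:2]=[CH:4][CH2:3][CH2:9]1`.

The step drawn here, read from left to right, is a 1,5-electrocyclisation of a C-vinyl azomethine ylide.

One new bond appears in the drawing: C9-C3 forms and closes the ring. C2-C4 rises to a double bond. N6-C9 drops to a single bond, and C4-C3 drops to a single bond as well. The product as drawn is a five-membered ring with no formal charges. Its nitrogen N6 still carries the methoxymethyl group.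

By bond order is meant the Wiberg bond order in the IAO basis. Barriers are counted from the minimum at the reactant end of the path; unless something else is named they are given in electronic energy, in the gas phase, at B3LYP-D3(BJ)/def2-SVP.

The two atoms to look at are C9 and C3. What length and what energy does the calculation find for them at the opening of the stretch in which the bonds change? 1% into the stretch of the path in which the bonds change, the electronic energy at B3LYP-D3(BJ)/def2-SVP in the gas phase stands at 5.4 kcal/mol above the minimum at the reactant end of the path; C9-C3 is 2.84 Å long (bond order 0.23).

Where does the transition state lie? The transition state comes at 36% of the stretch of the path in which the bonds change. And what does C9-C3 look like there? 36% into the stretch of the path in which the bonds change, the electronic energy at B3LYP-D3(BJ)/def2-SVP in the gas phase stands at 10.7 kcal/mol above the minimum at the reactant end of the path; C9-C3 is 2.47 Å long (bond order 0.45). Judged by how far the bond change has come at the transition state, 33% (under 40% early, over 60% late), the transition state is early; the per cent of the stretch says where it lies on the way, which is another measure.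

How high is the barrier? In the calculation the climb comes out as a barrier in electronic energy above the minimum at the reactant end of the path at B3LYP-D3(BJ)/def2-SVP in the gas phase that comes to 10.7 kcal/mol, beside a barrier in electronic energy above the minimum at the reactant end of the path at ωB97M-V/def2-TZVP//B3LYP-D3(BJ)/def2-SVP in the gas phase that comes to 9.3 kcal/mol. The path has a single stage.

Where along the stretch does the new bond reach the halfway mark of its change? C9-C3 is half changed at 49% of the stretch of the path in which the bonds change.

What length does C9-C3 reach towards the close of the stretch? 97% into the stretch of the path in which the bonds change, the electronic energy at B3LYP-D3(BJ)/def2-SVP in the gas phase stands at 25.0 kcal/mol below the minimum at the reactant end of the path; C9-C3 is 1.77 Å long (bond order 0.96).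

At 97% of that stretch the path is not yet at its end: the energy there lies 13.5 kcal/mol above the minimum at the product end of the path. The step has a reaction energy of -38.5 kcal/mol in electronic energy between the minima at the two ends of the path at B3LYP-D3(BJ)/def2-SVP in the gas phase.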